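Which groups sit on or next to the reacting atoms? The reactant `C[CH:4](C)[C@H:3]1O[C@H:6]1[CH3:5]` is an epoxide, a three-membered ring of C3, C6 and one oxygen atom. C3 bears one hydrogen and an isopropyl group. The ring-bound carbon of that group is C4, which carries two methyl groups and H4. C6 bears one hydrogen and a methyl group. The carbon of that methyl group is C5, and H5 is one of its three hydrogens.

What does the step make of this molecule? The reaction as drawn is `C[CH:4](C)[C@H:3]1O[C@H:6]1[CH3:5]>>C[C:4](C)=[CH:3]O[CH:6]=[CH2:5].[H][H]`. The two products are the open-chain ether `C=COC=C(C)C` and dihydrogen `[H][H]`. Steps of two public data sets, computed anew, with the same pattern of forming, breaking and order-changing bonds between the same elements make up its class.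

Which bonds break and which form? Three bonds break: C3-C6, the bond between the two ring carbons, and the two carbon-hydrogen bonds C4-H4 and C5-H5, one in each side chain. One bond forms: H4-H5, between the two hydrogens taken from those side chains. The oxygen atom stays bonded to both C3 and C6 throughout.

Which atoms take part at the saddle point? There the reacting atoms form a ring of six atoms, running H4, C4, C3, C6, C5, H5 and closing through the new H4-H5 bond.

What is new in the ether? C4-C3 rises to a double bond, and so does C6-C5. The oxygen atom now links two carbon-carbon double bonds: C3 bears a hydrogen and faces C4 with its two methyl groups, and C6 bears a hydrogen and faces C5, a methylene end.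

The geometries come from B3LYP-D3(BJ)/def2-SVP; the barriers, electronic energies in the gas phase, count from the minimum at the reactant end of the path.

Between M06-2X/def2-TZVP and ωB97M-V/def2-TZVP this step's barrier moves by +1.2 kcal/mol: from 80.4 kcal/mol to 81.6 kcal/mol. In its class, 35 steps computed alike, the same change comes to +1.0 kcal/mol in the median and to between -0.7 kcal/mol and +2.0 kcal/mol in eight of ten: this step lies inside that span. Add the class's median to a barrier at M06-2X/def2-TZVP: in eight of ten or more of these steps the sum lay within 1.7 kcal/mol of the barrier at ωB97M-V/def2-TZVP; on a next step of the class allow for as much. On this step itself 80.4 kcal/mol with the median added gives 81.4 kcal/mol, 0.2 kcal/mol from the 81.6 kcal/mol at ωB97M-V/def2-TZVP: within that allowance; with nothing added the two barriers lie 1.2 kcal/mol apart; this step is one of the 35 steps counted.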